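`Fc1cc(F)cc(/[CH:5]=[CH:7]/[CH2:1][B:9](Cl)Cl)c1>>Fc1cc(F)cc([C@H:5]([CH:7]=[CH2:1])[B:9](Cl)Cl)c1`

`C[Si](C)(C)/[CH:5]=[CH:7]/[CH2:1][B:9](Cl)Cl>>C[Si](C)(C)[C@H:5]([CH:7]=[CH2:1])[B:9](Cl)Cl`

Each of the two reactions drawn here, read from left to right, is a 1,3-borotropic shift of an allylboron compound.

Both reactions share the same reacting core. A boron atom, B9, carries two chlorine atoms and stands on the methylene carbon C1. C1 is joined by a single bond to C7, and C7 is joined to C5 by a double bond, drawn trans in each starting molecule. In each reaction B9-C5 forms and B9-C1 breaks in the same step, while C1-C7 rises to a double bond and C7-C5 drops to a single bond. The boron atom keeps both of its chlorine atoms and ends at the opposite end of the three-carbon unit. The two reactions differ in one group, and that group sits directly on C5, an atom that gains a bond to boron. In the 3,5-difluorophenyl member, C5 carries a benzene ring with two fluorine atoms, both meta to the point of attachment. In the trimethylsilyl member, C5 carries a silicon atom with three methyl groups. Each product has a vinyl group made up of C7 and the methylene end C1. Its C5 is a stereocentre bearing one hydrogen, B9, C7 and the group that varies, drawn as a single configuration.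

The zero of both barriers is the reactant at its lowest located minimum; the level B3LYP-D3(BJ)/def2-SVP and the gas phase apply to every barrier here; no lower barrier is named where the two lie within 1.0 kcal/mol; the geometries come from B3LYP-D3(BJ)/def2-SVP for both kinds of energy, the harmonic frequencies from the same level; a zero-point-corrected energy holds the electronic energy and the zero-point energy of the harmonic vibrations.

For the 3,5-difluorophenyl member the barrier in electronic energy is 26.2 kcal/mol, for the trimethylsilyl member it is 21.2 kcal/mol; between the two lies a gap of 5.0 kcal/mol, the trimethylsilyl member being the lower.

In the zero-point-corrected energy the barrier is 25.7 kcal/mol for the 3,5-difluorophenyl member and 21.0 kcal/mol for the trimethylsilyl member, a gap of 4.7 kcal/mol with the trimethylsilyl member as the lower.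

The 3,5-difluorophenyl member's barrier moves by -0.5 kcal/mol from electronic energy to the zero-point-corrected energy, the trimethylsilyl member's by -0.2 kcal/mol: the gap (the trimethylsilyl member's barrier less the 3,5-difluorophenyl member's) goes from -5.0 kcal/mol to -4.7 kcal/mol and so moves by 0.3 kcal/mol.

Over 90 counted pairs, made of 91 reactions of this class, a gap moves by 0.2 kcal/mol in the median where a barrier moves by 0.7 kcal/mol (sizes alone), and by 0.4 kcal/mol or less in eight pairs of ten; of the 56 pairs whose gap is called in electronic energy, the order in the zero-point-corrected energy is the same in 54, the reverse in none and too close to call in 2; this pair is one of those counted.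

If a further pair of this class is in question, take the gap in electronic energy as the estimate of the gap in the zero-point-corrected energy, usually to within 0.4 kcal/mol; against a gap's 0.2 kcal/mol, a barrier's own median move is 0.7 kcal/mol: twice as much or more; how true the harmonic treatment is lies outside these numbers.

With 0.3 kcal/mol, the move of this pair's gap lies within the allowance of 0.4 kcal/mol; and the order stands: the lower barrier is the trimethylsilyl member's in electronic energy and in the zero-point-corrected energy.

How often such an estimate holds was counted on some computed cases of the class; for further cases it may hold less often.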